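`[CH:5]#[N+:6][CH2-:1].COC(OC)[CH:7]=[C:2](C)C>>COC(OC)[C@@H:7]1[CH:5]=[N:6][CH2:1][C:2]1(C)C`

`[CH:5]#[N+:6][CH2-:1].CN(C)C(=O)[CH:7]=[C:2](C)C>>CN(C)C(=O)[C@H:7]1[CH:5]=[N:6][CH2:1][C:2]1(C)C`

Each of the two reactions drawn here, read from left to right, is a 1,3-dipolar cycloaddition of a nitrile ylide to an alkene.

The dimethoxymethyl member and the dimethylcarbamoyl member differ in one group, the one on C7: a carbon bearing one hydrogen and two methoxy groups in the dimethoxymethyl member, a carbonyl carbon bearing a dimethylamino group in the dimethylcarbamoyl member. The nitrile ylide is the same molecule in both, a chain of three atoms: C5, a carbon with one hydrogen, is triple-bonded to N6, which carries a formal positive charge, and N6 is singly bonded to C1, a methylene carbon with a formal negative charge. In each alkene, C7 and C2 are joined by a double bond; C7 carries one hydrogen besides the changed group, and C2 carries two methyl groups. In both reactions two bonds form, C5-C7 and C1-C2, and the C7-C2 bond drops to a single bond, while the link between C5 and N6 is drawn double in the products. The changed group stands directly on C7, an atom that gains a bond. Each product is a five-membered cyclic imine with the ring atoms C5, N6, C1, C2 and C7; it carries the two methyl groups on C2 and the changed group on C7.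

The energies in both media rest on the geometries optimised in the gas phase; no lower barrier is named where the two lie within 1.0 kcal/mol; for either member a barrier is the height above the separated molecules; every barrier below is an electronic energy at B3LYP-D3(BJ)/def2-SVP.

In the gas phase the calculation gives 7.1 kcal/mol for the dimethoxymethyl member and 5.0 kcal/mol for the dimethylcarbamoyl member; between the two lies a gap of 2.1 kcal/mol, the dimethylcarbamoyl member being the lower.

In a conductor-like polarizable continuum model of toluene, the dimethoxymethyl member has a barrier of 8.3 kcal/mol and the dimethylcarbamoyl member one of 6.4 kcal/mol: the two lie 1.9 kcal/mol apart, and the dimethylcarbamoyl member has the lower barrier.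

Going from the gas phase to the conductor-like model of toluene, the barrier of the dimethoxymethyl member moves by +1.2 kcal/mol, that of the dimethylcarbamoyl member by +1.4 kcal/mol: the gap (the dimethylcarbamoyl member's barrier less the dimethoxymethyl member's) goes from -2.1 kcal/mol to -1.9 kcal/mol and so moves by 0.2 kcal/mol.

For the 128 pairs counted in this class, which 130 reactions make up, barriers move by 1.1 kcal/mol in the median, gaps by 0.3 kcal/mol, each taken without its sign; in eight of ten pairs the gap moves by 0.5 kcal/mol at most; the order that is called in the gas phase, in 94 pairs, stands in the conductor-like model of toluene in 92, is turned round in none and is too close to call in 2; this pair is among those counted.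

With a further pair of the class in view, the gap in the gas phase stands for the gap in the conductor-like model of toluene, give or take 0.5 kcal/mol in eight cases of ten; a single barrier is another matter: its median move, 1.1 kcal/mol, is at least twice the gap's, 0.3 kcal/mol; these numbers are on the change of medium alone, not on how true the continuum model is.

Worked on this pair: a move of 0.2 kcal/mol, within the allowance of 0.5 kcal/mol; the dimethylcarbamoyl member has the lower barrier in the gas phase and in the conductor-like model of toluene alike: the order holds.

How often such an estimate holds was counted on some computed cases of the class; for further cases it may hold less often.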